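What happens to the barrier of this ring-forming reaction when the group on the aldehyde's methylene carbon is changed among fluoro, 3-furyl, 2-furyl, oxazol-2-yl and methoxycarbonyloxy?

Good question, and we can work outward from the drawings. One position varies, the methylene carbon beside the aldehyde carbon, and it bears those five groups in turn. Here is the fluoro member as drawn: `C1CC12[CH:9]=[CH:1][CH:5]=[CH:2]2.FC[CH:3]=[O:8]>>FC[C@@H:3]1[C@@H:9]2C3(CC3)[C@@H:2]([CH:5]=[CH:1]2)[O:8]1`. The diene is `C1=CC2(C=C1)CC2`, a five-membered ring with two double bonds that shares its remaining carbon with a three-membered ring. The other partner is `O=CCF`; in the 2-furyl member it becomes `O=CCc1ccco1`, and the remaining members change in the same place.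

Now read the reacting atoms off the labels. Two bonds form: C9-C3 joins one diene end to the aldehyde carbon, and C2-O8 joins the other diene end to the aldehyde oxygen. C3-O8 drops to a single bond, C9-C1 and C5-C2 drop to single bonds, and C1-C5 rises to a double bond. In every member the reacting atoms form a ring of six atoms at the transition state.

What differs, then? The varied group touches no reacting atom; the methylene carbon stands between it and C3. As drawn, the members fall into two groups. Fluoro and methoxycarbonyloxy reach the methylene through fluorine and through oxygen. The 3-furyl, 2-furyl and oxazol-2-yl groups reach it through a carbon of a five-membered ring. That carbon sits next to the ring oxygen in 2-furyl, between ring oxygen and ring nitrogen in oxazol-2-yl, and one atom removed from the ring oxygen in 3-furyl.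

How high is each barrier? What follows is electronic energy at ωB97M-V/def2-TZVP on geometries from B3LYP-D3(BJ)/def2-SVP in the gas phase, with each barrier counted from the separated molecules, wherever nothing else is named. The members are compared by their exo transition states, and the endo ones are left out. Start with one group from each set: the barrier in electronic energy above the separated molecules at ωB97M-V/def2-TZVP//B3LYP-D3(BJ)/def2-SVP in the gas phase for the fluoro member, 21.0 kcal/mol, is lower than that for the 3-furyl member, 23.8 kcal/mol. Among the remaining rings, the barrier in electronic energy above the separated molecules at ωB97M-V/def2-TZVP//B3LYP-D3(BJ)/def2-SVP in the gas phase for the 2-furyl member, 22.0 kcal/mol, is higher than that for the oxazol-2-yl member, 20.8 kcal/mol. That leaves a barrier of 20.7 kcal/mol in electronic energy above the separated molecules at ωB97M-V/def2-TZVP//B3LYP-D3(BJ)/def2-SVP in the gas phase for the methoxycarbonyloxy member. The spread comes to a range of 3.1 kcal/mol between the lowest and the highest value of the barrier in electronic energy above the separated molecules at ωB97M-V/def2-TZVP//B3LYP-D3(BJ)/def2-SVP in the gas phase in the series.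

Next, how do the new bonds stand at the saddle point? The bond orders are of Wiberg's kind, in the IAO basis and the charges are IAO charges, at B3LYP-D3(BJ)/def2-SVP. The transition state is central in all five members. Which of the two new bonds has come further? Take one group from each set again: C9-C3 has covered 56% of the way to its product bond order at the transition state of the methoxycarbonyloxy member, and C2-O8 has covered 36% of the way to its product bond order. For the ring group, C9-C3 has covered 56% of the way to its product bond order at the transition state of the 3-furyl member, and C2-O8 has covered 37% of the way to its product bond order.

The reacting atom next to the methylene is C3, so its charge is worth reading member by member. With fluorine or oxygen at the methylene, the optimised structures have C3 with a charge of 0.13 e at the transition state of the fluoro member and C3 with a charge of 0.14 e at the transition state of the methoxycarbonyloxy member. With a ring group there, the calculation finds C3 with a charge of 0.16 e at the transition state of the 3-furyl member, C3 with a charge of 0.15 e at the transition state of the 2-furyl member and C3 with a charge of 0.15 e at the transition state of the oxazol-2-yl member.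

Now take the whole reaction, from the separate molecules to the product. The set bound through fluorine or oxygen has a reaction energy of -10.6 kcal/mol in electronic energy between the separate, relaxed molecules of the two sides at ωB97M-V/def2-TZVP//B3LYP-D3(BJ)/def2-SVP in the gas phase for the fluoro member. Beside it stands a reaction energy of -10.9 kcal/mol in electronic energy between the separate, relaxed molecules of the two sides at ωB97M-V/def2-TZVP//B3LYP-D3(BJ)/def2-SVP in the gas phase for the methoxycarbonyloxy member. The ring groups bring a reaction energy of -8.4 kcal/mol in electronic energy between the separate, relaxed molecules of the two sides at ωB97M-V/def2-TZVP//B3LYP-D3(BJ)/def2-SVP in the gas phase for the 3-furyl member. Next comes a reaction energy of -9.7 kcal/mol in electronic energy between the separate, relaxed molecules of the two sides at ωB97M-V/def2-TZVP//B3LYP-D3(BJ)/def2-SVP in the gas phase for the 2-furyl member. Then there is a reaction energy of -10.3 kcal/mol in electronic energy between the separate, relaxed molecules of the two sides at ωB97M-V/def2-TZVP//B3LYP-D3(BJ)/def2-SVP in the gas phase for the oxazol-2-yl member.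

Does the reaction energy go along with the barrier here?

Among the five members, in every pair that differs in both, the lower barrier in electronic energy above the separated molecules at ωB97M-V/def2-TZVP//B3LYP-D3(BJ)/def2-SVP in the gas phase goes with the lower reaction energy between the separate, relaxed molecules of the two sides; in one further pair the barrier differs though the reaction energy does not.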